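`C(OCc1c[cH:3][c:1](o1)CN1CCNC[C@H]1C)([C@](O)(c1ccccc1)C1CCCCC1)=O.F[C:5](F)F`

Look for the bonds C3-C5 and C1-C3 in this step: `C(OCc1c[cH:3][c:1](o1)CN1CCNC[C@H]1C)([C@](O)(c1ccccc1)C1CCCCC1)=O.F[C:5](F)F>>O[C@@](C(=O)OCC1O[C:1](CN2CCNC[C@H]2C)[C@@H:3]([C:5](F)(F)F)C=1)(c1ccccc1)C1CCCCC1`. C3-C5 forms, and nothing breaks. C1-C3 becomes single. The change drawn is an attack of a small carbon radical on a carbon of a five-membered aromatic ring.

What sits on the reacting atoms? C5 carries three fluorines. C3 is a ring carbon with one hydrogen, and in the product it keeps that hydrogen and has four single bonds. C1 is bonded to the ring oxygen and to a methylene group, whose other bond goes to a nitrogen of a six-membered ring with two nitrogens. The ring that reacts has five members, with that one oxygen. The other carbon next to the oxygen bears a side chain with an ester group. In the product C1 has three bonds and carries the unpaired electron, and the one double bond left in the ring joins the carbon with the side chain to its neighbour.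

So what do you ask? How close are C3 and C5 at the transition state? What has happened to C1-C3 there? How high is the barrier, and where do the two sides stand?

The forming bond comes out with C3-C5 of length 2.18 Å at the transition state, against C3-C5 at 1.52 Å at the end of the path. Now the ring bond: side by side, the computation shows C1-C3 at 1.36 Å at the start of the path, C1-C3 at 1.39 Å at the transition state and C1-C3 at 1.50 Å at the path's end.

On to the energies. A neural network potential named OrbMol v2 produced both geometries and energies. For what comes next, barriers count from the separate molecules, in gas-phase free energy (298 K and 1 atm, Grimme's treatment of low modes). The step has a barrier of 16.8 kcal/mol. It comes with a reaction energy that comes to -9.3 kcal/mol between the separate, relaxed molecules of the two sides. The path was traced from one initial conformer. The potential was trained to match ωB97M-V in def2-TZVPD. The energy of the separated reactants was raised by four tenths of a kcal/mol, to agree with DFT on related steps.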